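The bonds to track in `O=[N+]([O-])c1cccc([C:7]2=[CH:3][C@H:2]3O[C@@H:1]2[CH:5]=[CH:9]3)c1>>O=[N+]([O-])c1cccc(-[c:7]2[cH:3][cH:2]o[cH:1]2)c1.[CH:9]#[CH:5]` are C2-C9 and C1-C5. Both break, and no bond between separate atoms has to be made. The step drawn here, read from left to right, is a retro-Diels-Alder loss of an alkyne from a 7-oxanorbornadiene to a furan.

Notes on the reactant, so I can redraw it later. Two bridgehead carbons, C1 and C2, each carry one hydrogen, and three bridges connect them: a single oxygen, the pair C7 and C3 joined by a double bond, and the pair C5 and C9 joined by a double bond. C1 is bonded to C7 and C5; C2 is bonded to C3 and C9. The six carbons make a six-membered ring, and the oxygen spans it, closing two five-membered rings that share that oxygen and both bridgeheads. The one substituent on the skeleton sits on C7: a phenyl ring with a nitro group meta to the point of attachment, its nitrogen formally positive and one of its oxygens formally negative. C3 has one hydrogen, and so do C5 and C9.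

Cutting C2-C9 and C1-C5 frees the pair C5 and C9 as acetylene: C5-C9 rises to a triple bond, and each end keeps its hydrogen. In the five-membered ring that remains, made of the oxygen, C1, C7, C3 and C2, C2-C3 rises to a double bond, C7-C1 rises to a double bond, and C3-C7 drops to a single bond. That ring is the furan, with the nitrophenyl group on C7 and one hydrogen each on C1, C3 and C2. The phenyl ring and its nitro group carry no changed bond.

Electronic energies in the gas phase, barriers from the reactant at its lowest located minimum; both levels on geometries from B3LYP-D3(BJ)/def2-SVP. This step's barrier is 37.1 kcal/mol at B3LYP/def2-SVP and 36.8 kcal/mol at B3LYP-D3(BJ)/def2-SVP: it moves by -0.3 kcal/mol. The 193 steps of its class computed alike show 0.0 kcal/mol in the median for that change, eight of ten between -0.5 kcal/mol and +0.7 kcal/mol: this step lies inside that span. The class's median move, 0.0 kcal/mol, is small: what counts on a next step of this class computed alike is the allowance: the barrier at B3LYP/def2-SVP with the median added came within 0.7 kcal/mol of the barrier at B3LYP-D3(BJ)/def2-SVP in eight of ten or more of these steps. For this step the sum is 37.1 kcal/mol and the barrier at B3LYP-D3(BJ)/def2-SVP 36.8 kcal/mol: 0.3 kcal/mol apart, within the allowance; without the median added the miss is 0.3 kcal/mol; this step is itself among the 193 steps counted.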